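`F[C:4]([CH:3]=[CH2:1])=[CH2:5].C[C:8](C=O)=[CH2:6]`

On the board we have a fluorine on C4, with the methylene end C5 beside it, and on the other molecule a methyl group and a formyl group, both on C8: `F[C:4]([CH:3]=[CH2:1])=[CH2:5].C[C:8](C=O)=[CH2:6]>>C[C@:8]1(C=O)[CH2:5][C:4](F)=[CH:3][CH2:1][CH2:6]1`. C1 and C6 are bare methylene ends, and C3 carries a single hydrogen. Reading across the arrow, we see C1-C6 and C5-C8 as the new bonds, and a ring of six atoms closes. C3-C4 rises to a double bond, while C1-C3, C4-C5 and C6-C8 each drop to a single bond.

The step drawn here, read from left to right, is a Diels-Alder reaction.

We follow the exo saddle point, with the carbonyl group s-cis. How high should it lie? The forecaster reasoned that the aldehyde group would activate the double bond C6-C8 and polarise it. It thought the fluorine on C4 would give the diene only a mild boost, since that atom would also withdraw inductively. The forecaster argued that the methyl group on C8 would push the barrier up. For the far end of the path, the forecaster reasoned that trading pi bonds for sigma bonds would carry the reaction well downhill. It expected the new quaternary carbon and the lost conjugation of the aldehyde to temper that slightly.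

Now we need a common footing: unless something else is named, barriers are counted from the separated molecules and given in electronic energy, in the gas phase, at ωB97M-V/def2-TZVP//B3LYP-D3(BJ)/def2-SVP. The calculation places the saddle point at a barrier of 20.8 kcal/mol above the separated molecules, in electronic energy at ωB97M-V/def2-TZVP//B3LYP-D3(BJ)/def2-SVP in the gas phase. The blind forecast of 22.0 kcal/mol for the barrier in electronic energy above the separated molecules at ωB97M-V/def2-TZVP//B3LYP-D3(BJ)/def2-SVP in the gas phase turned out 1.2 kcal/mol too high, which counts as a hit.

Let us turn to the level of theory: keeping the structures of the saddle point and of the minima on both sides as B3LYP-D3(BJ)/def2-SVP gave them, the barrier in electronic energy above the separated molecules in the gas phase is 13.4 kcal/mol at B3LYP-D3(BJ)/def2-SVP, 19.6 kcal/mol at M06-2X/def2-TZVP, 11.5 kcal/mol at PBE0-D3(BJ)/def2-SVP and 20.8 kcal/mol at ωB97M-V/def2-TZVP. Starting with the hybrid meta functional on the larger basis, from B3LYP-D3(BJ)/def2-SVP to M06-2X/def2-TZVP//B3LYP-D3(BJ)/def2-SVP the barrier, counted from the separated molecules, rises by 6.2 kcal/mol; both barriers are in electronic energy in the gas phase. From B3LYP-D3(BJ)/def2-SVP to PBE0-D3(BJ)/def2-SVP//B3LYP-D3(BJ)/def2-SVP the barrier, counted from the separated molecules, falls by 1.9 kcal/mol; both barriers are in electronic energy in the gas phase.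

Where does the step lead? The two sides differ by a -43.3 kcal/mol reaction energy between the separate, relaxed molecules of the two sides, in electronic energy at ωB97M-V/def2-TZVP//B3LYP-D3(BJ)/def2-SVP in the gas phase. On that end of the story, the blind forecast of -36.0 kcal/mol for the reaction energy in electronic energy between the separate, relaxed molecules of the two sides at ωB97M-V/def2-TZVP//B3LYP-D3(BJ)/def2-SVP in the gas phase turned out 7.3 kcal/mol too high. The path itself has a -43.9 kcal/mol reaction energy between the minima at the two ends of the path, in electronic energy at ωB97M-V/def2-TZVP//B3LYP-D3(BJ)/def2-SVP in the gas phase. The geometry's own level gives a -40.5 kcal/mol reaction energy between the minima at the two ends of the path, in electronic energy at B3LYP-D3(BJ)/def2-SVP in the gas phase.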